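`[cH:4]1[c:1](cccc1)-[c:5]1[n:6]([n:10]c(-c2c(c3ccoc3cc2)OC)[cH:2]1)-[c:3]1[c:7]([Cl:9])cc(c[cH:8]1)Cl`

The bond N6-C3 is the axis of this motion in `[cH:4]1[c:1](cccc1)-[c:5]1[n:6]([n:10]c(-c2c(c3ccoc3cc2)OC)[cH:2]1)-[c:3]1[c:7]([Cl:9])cc(c[cH:8]1)Cl`. It joins the nitrogen N6 of a pyrazole ring to a benzene ring, whose carbon opposite C3 holds a further chlorine. The phenyl ring on the pyrazole is attached through C1, and C4 is a ring carbon beside C1. C2 carries a hydrogen and stands between C5 and the pyrazole carbon that holds a benzofuran unit. That carbon is bonded to N10, and the benzofuran unit, a furan ring fused to a benzene ring, also has a methoxy group on the carbon next to the point of attachment. No bond forms or breaks: this is a rotation around the bond between two aromatic rings, through the plane. The figures below come from a computed path. The neural network potential OrbMol v2 supplied both geometries and energies. Around N6-C3, C7 bears a chlorine, C8 bears a hydrogen, C5 bears an aryl ring and N10 is bare. Going through the plane brings C5 past C8 and N10 past C7. The drawing leaves several matters open. How far apart do the ring planes stand at each stage, and does the passage leave the axis itself untouched? How far does the angle at N6 move? Which contacts tighten on each edge of the pyrazole, and does the phenyl ring on C5 hold still while its neighbour goes by? What does the passage cost in energy, and do the ends differ? The geometry comes first. In the starting form the angle between the two ring planes is about 70°, at the top of the barrier 0°, in the final form about 70°. At the top of the barrier the dihedral angle C5-N6-C3-C7 comes to 180°. At the top of the barrier N6-C3 comes to 1.43 Å; it is 1.42 Å in the starting form and 1.42 Å in the final form. The angle N10-N6-C3 is 120° in the starting form, 119° at the top of the barrier and 120° in the final form. The potential was fitted to ωB97M-V in def2-TZVPD. Where C5 passes C8, C1···H8 closes to 2.20 Å at the top of the barrier. Where N10 passes C7, N10···Cl9 closes to 2.82 Å at the top of the barrier. A turn about C5-C1 comes with the motion. The energies follow. Energies are gas-phase electronic energy, counted from the first minimum. The passage costs an 11.2 kcal/mol barrier. The path started from one starting conformer. End minus start comes to 0.0 kcal/mol, and the two count as level. A second flat form, C5 beside C7, was left out.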